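Could you take me through this boron ketone, bond by bond: what is attached where, and what changes?

Gladly, and we start with the groups on the reacting atoms, as drawn here: `COc1ccccc1[C:4](=[O:3])[CH2:6][B:7](C)C>>COc1ccccc1[C:4]([O:3][B:7](C)C)=[CH2:6]`. As drawn, from left to right, this step is a 1,3-shift of boron from carbon to oxygen in an alpha-boryl ketone.

Take the reactant `COc1ccccc1[C:4](=[O:3])[CH2:6][B:7](C)C` from the oxygen end. O3 is double-bonded to C4 and has no other neighbour. C4 is the carbonyl carbon, and it has three neighbours: O3, C6 and a benzene ring. That ring carries a methoxy group on the ring position next to the one joined to C4. C6 is a methylene carbon with two hydrogens, and it stands between C4 and the boron. B7 has three carbon neighbours: C6 and two methyl groups. Read along the chain, the atoms run O3, C4, C6, B7, so three bonds link the oxygen to the boron as drawn.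

Now to the changes. Four bonds are involved, all of them along that chain. B7-C6 breaks, and B7-O3 forms. C6-C4 rises to a double bond, and C4-O3 drops to a single bond. The two methyl groups stay on B7, the two hydrogens stay on C6, and the benzene ring and its methoxy group stay as they are, with none of their bonds among the four.

What is new in the product `[CH2:6]=[C:4]([O:3][B:7](C)C)c1ccccc1OC` is a boron-oxygen link and a terminal methylene: B7 now bears O3, and C4 bears O3, the ring and the double bond to C6.

Gas phase, electronic energies, barriers from the reactant at its lowest located minimum; the geometries come from B3LYP-D3(BJ)/def2-SVP.

10.7 kcal/mol at M06-2X/def2-TZVP, 12.0 kcal/mol at ωB97M-V/def2-TZVP: this step's barrier moves by +1.3 kcal/mol between the two.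

The 50 steps of its class computed alike show +0.5 kcal/mol in the median for that change, eight of ten between +0.1 kcal/mol and +1.0 kcal/mol: this step lies over the upper end of that span.

Between M06-2X/def2-TZVP and ωB97M-V/def2-TZVP the class's median move is small, +0.5 kcal/mol: on a next step of this class computed alike it is the allowance that counts: 0.5 kcal/mol around the barrier at M06-2X/def2-TZVP with the median added, as in eight of ten or more of these steps.

On this step itself 10.7 kcal/mol with the median added gives 11.2 kcal/mol, 0.8 kcal/mol from the 12.0 kcal/mol at ωB97M-V/def2-TZVP: outside that allowance; with nothing added the two barriers lie 1.3 kcal/mol apart; this step is one of the 50 steps counted.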